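How high is the barrier for the step `C[C:1](C)=[N+:6]=[N-:5].CCC(=O)[C:4](C)=[CH2:9]>>CCC(=O)[C@:4]1(C)[C:1](C)(C)[N:6]=[N:5][CH2:9]1`, and what does its transition state look like?

The forecaster reasoned from the structures alone that both new bonds would still be long at the transition state. Here is the drawing it looked at. As drawn, from left to right, this step is a 1,3-dipolar cycloaddition of a diazo compound to an alkene. Partner A is `C[C:1](C)=[N+:6]=[N-:5]`, which bears C1, N5 and N6, and partner B is `[CH2:9]=[C:4](C)C(=O)CC`, which bears C4 and C9.

Read the drawing atom by atom. C1 carries two methyl groups and a double bond to N6, and N6 is joined to the end nitrogen N5. C4 carries a methyl group and the acyl group with the carbonyl, and its double bond runs to C9, a methylene end. On the product side C1-C4 and N5-C9 form, so a ring of five atoms closes through C1, N6, N5, C9 and C4. C1-N6 drops to a single bond, and so does C4-C9.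

The forecaster reasoned that C1 should be the nucleophilic end of the dipole and that C9 should be the electrophilic end of the alkene. To the forecaster, the pairing of C1 with C4 would be the electronically less natural one. It argued that C1-C4 would join two fully substituted carbons and that this bond should stay long at the transition state. The forecaster judged that N5-C9 should be the shorter forming bond, with an end nitrogen meeting a methylene end. It reasoned that a strongly exothermic ring closure should put the transition state early on the path. The forecaster concluded that the mismatched polarity and the two substituted carbons would push the barrier up.

Now to the calculation, and to energies first: unless something else is named, barriers are counted from the complex of the two partners and given in enthalpy, in the gas phase, at ωB97X-D/def2-TZVP//B3LYP-D3(BJ)/def2-SVP. On the orbitals of the partners, the gap from the HOMO of partner B to the LUMO of partner A at B3LYP-D3(BJ)/def2-SVP, 5.8 eV, is larger than the gap from the HOMO of partner A to the LUMO of partner B at B3LYP-D3(BJ)/def2-SVP, 3.8 eV. Bending each partner into shape has its price: the electronic distortion energy of partner A at B3LYP-D3(BJ)/def2-SVP in the gas phase, 20.5 kcal/mol, is larger than that of partner B, 11.2 kcal/mol. Set against that, the calculation gives an electronic interaction energy of -24.3 kcal/mol between the two distorted partners at the transition state at B3LYP-D3(BJ)/def2-SVP in the gas phase.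

For the height of the step, the opening figure is a 7.5 kcal/mol barrier above the separated molecules, in electronic energy at B3LYP-D3(BJ)/def2-SVP in the gas phase. The height you asked about comes to an 18.2 kcal/mol barrier above the complex of the two partners, in enthalpy at ωB97X-D/def2-TZVP//B3LYP-D3(BJ)/def2-SVP in the gas phase. The blind forecast of 19.0 kcal/mol for the barrier in enthalpy above the complex of the two partners at ωB97X-D/def2-TZVP//B3LYP-D3(BJ)/def2-SVP in the gas phase turned out 0.8 kcal/mol too high, which counts as a hit. Across the whole step the path carries a reaction energy of -24.8 kcal/mol between the minima at the two ends of the path, in enthalpy at ωB97X-D/def2-TZVP//B3LYP-D3(BJ)/def2-SVP in the gas phase.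

Now the geometry. The path runs in one stage. At the transition state the reacting atoms form a ring of five atoms, and the arrangement at the carbonyl group is s-trans. The optimised saddle point has C1-C4 measuring 2.38 Å at the transition state. The forecast of 2.45 Å for C1-C4 turned out 0.07 Å too long, which counts as a hit. The other forming bond shows N5-C9 measuring 2.04 Å. The forecast of 2.15 Å for N5-C9 turned out 0.11 Å too long, which counts as a hit. In the closed ring the computed structure has C1-C4 measuring 1.58 Å at the product end of the path and N5-C9 measuring 1.48 Å.

That leaves the look of the transition state in terms of bonding, and for this, the charges are IAO charges and the bond orders are of Wiberg's kind, in the IAO basis, at B3LYP-D3(BJ)/def2-SVP. The bond order of C1-C4 at the transition state, 0.30, is smaller than that of N5-C9, 0.44. Among the bonds that the partners bring along, the saddle point has C1-N6 with a bond order of 1.25 at the transition state, C4-C9 with a bond order of 1.43 and N6-N5 with a bond order of 2.21. Back on the forming bonds, C1-C4 stands at 32% of its change in bond order, and N5-C9 stands at 44% of its change in bond order. On average the two forming bonds stand at 38% of their change in bond order. The blind forecast that the transition state would be early holds: this is an early transition state.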